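The azide `Clc1cccc([N:4]=[N+:7]=[N-:6])c1` has three nitrogens in a row: N4 carries the chlorinated aryl ring, N7 stands in the middle, and N6 stands at the end with no further group on it. In the alkene `CO/[CH:2]=[CH:8]/C`, C2 and C8 share the double bond; C2 carries the methoxy group through its oxygen, and C8 carries the methyl group. Each of these two carbons also holds one hydrogen. The reaction as drawn is `Clc1cccc([N:4]=[N+:7]=[N-:6])c1.CO/[CH:2]=[CH:8]/C>>CO[C@H:2]1[N:6]=[N:7][N:4](c2cccc(Cl)c2)[C@@H:8]1C`.

What has to change in the drawing? N4-C8 forms, and N6-C2 forms. N4-N7 drops to a single bond, and C8-C2 drops to a single bond. The drawn product holds a five-membered ring of C2, N6, N7, N4 and C8, with the methoxy group on C2, the methyl group on C8 and the aryl ring on N4.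

As drawn, from left to right, this step is a 1,3-dipolar cycloaddition of an azide to an alkene.

At which level was the saddle point found? The saddle point and the minima on both sides were optimised at B3LYP-D3(BJ)/def2-SVP, and at the saddle point the reacting atoms form a ring of five atoms. Four other levels were then applied as single points on those geometries.

How far does the barrier differ from one level to another? Unless the sentence names something else, read every energy as electronic energy at B3LYP-D3(BJ)/def2-SVP in the gas phase and every barrier as measured from the separated molecules.

Two of the four levels share the basis set of the geometry's own level. The first of them is PBE0-D3(BJ)/def2-SVP: from B3LYP-D3(BJ)/def2-SVP to PBE0-D3(BJ)/def2-SVP//B3LYP-D3(BJ)/def2-SVP the barrier, counted from the separated molecules, moves by 0.4 kcal/mol: the two values count as about the same; both barriers are in electronic energy in the gas phase. The second is ωB97X-D/def2-SVP: from B3LYP-D3(BJ)/def2-SVP to ωB97X-D/def2-SVP//B3LYP-D3(BJ)/def2-SVP the barrier, counted from the separated molecules, rises by 4.9 kcal/mol; both barriers are in electronic energy in the gas phase. The same functional then appears with another basis set: from B3LYP-D3(BJ)/def2-SVP to ωB97X-D/def2-TZVP//B3LYP-D3(BJ)/def2-SVP the barrier, counted from the separated molecules, rises by 8.4 kcal/mol; both barriers are in electronic energy in the gas phase. The remaining level has both a functional and a basis set of its own: from B3LYP-D3(BJ)/def2-SVP to M06-2X/6-311+G(d,p)//B3LYP-D3(BJ)/def2-SVP the barrier, counted from the separated molecules, rises by 5.7 kcal/mol; both barriers are in electronic energy in the gas phase.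

How high is the barrier itself at each level, taken in the same order? For the saddle point as optimised, the calculation gives a barrier of 15.6 kcal/mol at B3LYP-D3(BJ)/def2-SVP in the gas phase, in electronic energy, above the separated molecules. The first single point yields a barrier of 16.0 kcal/mol at PBE0-D3(BJ)/def2-SVP//B3LYP-D3(BJ)/def2-SVP in the gas phase, in electronic energy, above the separated molecules. The second yields a barrier of 20.5 kcal/mol at ωB97X-D/def2-SVP//B3LYP-D3(BJ)/def2-SVP in the gas phase, in electronic energy, above the separated molecules. With the change of basis set, the computed value is a barrier of 24.0 kcal/mol at ωB97X-D/def2-TZVP//B3LYP-D3(BJ)/def2-SVP in the gas phase, in electronic energy, above the separated molecules. The remaining level yields a barrier of 21.3 kcal/mol at M06-2X/6-311+G(d,p)//B3LYP-D3(BJ)/def2-SVP in the gas phase, in electronic energy, above the separated molecules.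

What separates the two sides of the reaction once the ring is closed? The optimised minima come out with a -27.7 kcal/mol reaction energy at B3LYP-D3(BJ)/def2-SVP in the gas phase, in electronic energy, between the separate, relaxed molecules of the two sides. The first single point yields a -35.1 kcal/mol reaction energy at PBE0-D3(BJ)/def2-SVP//B3LYP-D3(BJ)/def2-SVP in the gas phase, in electronic energy, between the separate, relaxed molecules of the two sides. The second yields a -34.5 kcal/mol reaction energy at ωB97X-D/def2-SVP//B3LYP-D3(BJ)/def2-SVP in the gas phase, in electronic energy, between the separate, relaxed molecules of the two sides. With the change of basis set, the computed value is a -28.5 kcal/mol reaction energy at ωB97X-D/def2-TZVP//B3LYP-D3(BJ)/def2-SVP in the gas phase, in electronic energy, between the separate, relaxed molecules of the two sides. The remaining level yields a -31.8 kcal/mol reaction energy at M06-2X/6-311+G(d,p)//B3LYP-D3(BJ)/def2-SVP in the gas phase, in electronic energy, between the separate, relaxed molecules of the two sides.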